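`C1COC([Se:8]C2OCCO2)O1.C[C:3](=[O:9])[O:1][OH:6]`

Notes to self. Four bonds to keep track of: Se8-O6 and H6-O9 are new on the product side, O6-H6 and O6-O1 are gone. The drawing: `C1COC([Se:8]C2OCCO2)O1.C[C:3](=[O:9])[O:1][OH:6]>>C1COC([Se:8](C2OCCO2)=[O:6])O1.C[C:3]([OH:9])=[O:1]`. The step drawn here, read from left to right, is an oxidation of a selenide to the selenoxide by a peracid.

Left side, `C1COC([Se:8]C2OCCO2)O1` is the selenide: Se8 has two neighbours, both carbons, and each of these carbons belongs to a five-membered dioxolane ring of three carbons and two oxygens. The two rings are identical as drawn. Each carbon on Se8 stands between the two oxygens of its ring and carries one hydrogen. Its partner `C[C:3](=[O:9])[O:1][OH:6]` is peracetic acid: C3 holds a methyl group, a double bond to O9 and a single bond to O1; O1 is joined to O6, and O6 holds H6.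

Right side, `[O:6]=[Se:8](C1OCCO1)C1OCCO1` is the selenoxide: Se8 has three neighbours, the two ring carbons and O6, with Se8-O6 drawn as a double bond. O6 is the oxygen that passes from O1 to Se8. H6 passes from O6 to O9, the carbonyl oxygen of the peracid. The other product, `C[C:3]([OH:9])=[O:1]`, is acetic acid. In it C3-O9 drops to a single bond and O1-C3 rises to a double bond: O1 is the carbonyl oxygen there, O9 the hydroxyl oxygen. All four molecules are drawn neutral.

The geometries come from B3LYP-D3(BJ)/def2-SVP and stay the same at both levels; all energies are electronic energies in the gas phase; a reaction energy is the difference between the separate, relaxed molecules of the two sides. This step's reaction energy reads -24.5 kcal/mol at B3LYP-D3(BJ)/def2-SVP and -27.7 kcal/mol at ωB97M-V/def2-TZVP; the shift is -3.2 kcal/mol. Within the class, over 47 counted steps, the same change of level shifts the reaction energy by -5.1 kcal/mol in the median, by -6.0 kcal/mol to -3.7 kcal/mol in eight of ten; this step is among those counted and lies over that span. For a further step of this class, the reaction energy at ωB97M-V/def2-TZVP is estimated as the one at B3LYP-D3(BJ)/def2-SVP less 5.1 kcal/mol, usually to within 1.4 kcal/mol, as far as that span reaches from the median; it is the shift's spread that the margin measures: how near either level comes to the true value is another matter. Worked on this step, -24.5 kcal/mol less 5.1 kcal/mol makes -29.6 kcal/mol; the value computed at ωB97M-V/def2-TZVP is -27.7 kcal/mol; the difference, 1.9 kcal/mol, is outside the margin; if the 5.1 kcal/mol is left out, the gap comes to 3.2 kcal/mol.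

How often such an estimate holds was counted on some computed cases of the class; for further cases it may hold less often.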